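In `O=c1o[cH:2][cH:9][cH:5][c:1]1Cl` a chlorine atom stands on C1, and C1 lies between the ring carbonyl carbon and C5, which bears a hydrogen. The other reacting ring atom, C2, bears a hydrogen and is bonded to the ring oxygen and to C9. In `[CH:7]#[C:8]C(C)(C)C` a tert-butyl group stands on C8, and C7, the other alkyne carbon, is the terminal carbon with one hydrogen. The reaction as drawn is `O=c1o[cH:2][cH:9][cH:5][c:1]1Cl.CC(C)(C)[C:8]#[CH:7]>>CC(C)(C)[C:8]1=[CH:7][C@@H:2]2OC(=O)[C@@:1]1(Cl)[CH:5]=[CH:9]2`. As drawn, from left to right, this step is a Diels-Alder reaction of a 2-pyrone with an alkyne. The pyrone ring has six atoms: the carbonyl carbon, the ring oxygen, C2, C9, C5 and C1. Written with alternating bonds, it has double bonds at C1-C5 and C9-C2 and a single bond at C5-C9. The four carbons C1, C5, C9 and C2 form the diene, with C1 and C2 at its ends. Two bonds form: C1-C8 joins the chlorine-bearing carbon to the carbon with the tert-butyl group, and C2-C7 joins the oxygen-bearing carbon to the terminal alkyne carbon. C1-C5 drops to a single bond, C9-C2 drops to a single bond, C5-C9 rises to a double bond, and the triple bond C8-C7 drops to a double bond. The product is a bicyclic lactone with a new six-membered carbon ring through C1, C8, C7, C2, C9 and C5. C1 and C2 are its bridgeheads, joined by three two-atom bridges: C8 with C7, C5 with C9, and the carbonyl carbon with the ring oxygen. C1 now bears the chlorine, the carbonyl carbon, C5 and C8; C2 bears its hydrogen, the ring oxygen, C9 and C7. Both barriers count from the separated molecules, at B3LYP-D3(BJ)/def2-SVP, with geometries and harmonic frequencies of that level, as ideal gases at 298.15 K and 1 atm each; in this class two molecules meet at the saddle point. A Gibbs free energy of activation adds to the electronic barrier the changes in zero-point energy, thermal enthalpy and, times minus the temperature, entropy. This reaction's barrier: 17.6 kcal/mol in electronic energy, 31.3 kcal/mol in free energy; the correction is +13.7 kcal/mol. Two molecules become one unit at the saddle point, so free motion turns into vibration: the entropy term alone comes to +13.4 kcal/mol. 157 reactions of the class are counted: their median correction is +13.5 kcal/mol, and four of five run from +12.4 kcal/mol to +14.8 kcal/mol; here it lies inside that range. Among these reactions a correction of +13.5 kcal/mol brought the electronic barrier to the one in free energy, within a margin of 1.3 kcal/mol, in at least four cases in five. For this reaction the sum is 31.1 kcal/mol, the computed barrier 31.3 kcal/mol: a gap of 0.2 kcal/mol, inside the margin.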